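I begin with the bonds, and I read them off the reaction as drawn: `C[C:3](=[CH2:1])/[CH:4]=[CH:6]\[CH:2]=[CH:7]/[C:5](CC#N)=[CH2:8]>>C/[C:3]1=[CH:4]/[CH:6]=[CH:2]\[CH:7]=[C:5](\CC#N)[CH2:8][CH2:1]1`. One new bond has to form, C1-C8, and it joins the two methylene ends of the chain. No bond breaks outright. C1-C3 drops to a single bond. C5-C8 drops to a single bond. C4-C6 and C2-C7 drop to single bonds as well. C3-C4, C6-C2 and C7-C5 each rise to a double bond. The chain carries a methyl group on C3 and an arm with a cyano group on C5. The product is a ring of eight carbons.

As drawn, from left to right, this step is an 8 pi electrocyclic ring closure of an octatetraene. The barrier is counted from the lowest conformer of the tetraene; the reactant end of the computed path is a coiled form of the chain that lies above that conformer, so a height counted from that end is smaller and is not the barrier of the reaction.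

So which number do I call the barrier? Does it stay put when I change the kind of energy? What happens when I change the point where the count starts? I take these one at a time.

The setting, unless another is named: electronic energy, ωB97M-V/def2-TZVP//B3LYP-D3(BJ)/def2-SVP, the gas phase, with a barrier measured from the reactant at its lowest located minimum. I start with the bare electronic energy, and the calculation finds a 10.4 kcal/mol barrier at ωB97M-V/def2-TZVP//B3LYP-D3(BJ)/def2-SVP in the gas phase, in electronic energy, above the reactant at its lowest located minimum. Zero-point energy is the next term, and with it I have a 10.0 kcal/mol barrier at ωB97M-V/def2-TZVP//B3LYP-D3(BJ)/def2-SVP in the gas phase, in electronic energy with zero-point energy, above the reactant at its lowest located minimum. At B3LYP-D3(BJ)/def2-SVP in the gas phase, electronic energy with zero-point energy in place of electronic energy moves the barrier, counted from the reactant at its lowest located minimum, by 0.4 kcal/mol: the two values count as about the same. Now enthalpy: the step needs a 9.5 kcal/mol barrier at ωB97M-V/def2-TZVP//B3LYP-D3(BJ)/def2-SVP in the gas phase, in enthalpy, above the reactant at its lowest located minimum. I go on to free energy, and the climb comes out as an 11.3 kcal/mol barrier at ωB97M-V/def2-TZVP//B3LYP-D3(BJ)/def2-SVP in the gas phase, in free energy (harmonic, 1 atm), above the reactant at its lowest located minimum. At B3LYP-D3(BJ)/def2-SVP in the gas phase, free energy (harmonic, 1 atm) in place of electronic energy moves the barrier, counted from the reactant at its lowest located minimum, by 0.9 kcal/mol: the two values count as about the same. The treatment of low modes is my next change, and I note a 10.8 kcal/mol barrier at ωB97M-V/def2-TZVP//B3LYP-D3(BJ)/def2-SVP in the gas phase, in free energy (low modes after Grimme, 1 atm), above the reactant at its lowest located minimum.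

Then the standard state. For a dissolved species, the standard state is the fixed reference concentration at which its free energy is counted. For the harmonic treatment I write down an 11.3 kcal/mol barrier at ωB97M-V/def2-TZVP//B3LYP-D3(BJ)/def2-SVP in the gas phase, in free energy (harmonic, 1 M), above the reactant at its lowest located minimum. For the low modes I write down a 10.8 kcal/mol barrier at ωB97M-V/def2-TZVP//B3LYP-D3(BJ)/def2-SVP in the gas phase, in free energy (low modes after Grimme, 1 M), above the reactant at its lowest located minimum.

From where do I count? The path has a minimum of its own at the reactant end. I go back to electronic energy and start there. That count reaches a 5.6 kcal/mol barrier at ωB97M-V/def2-TZVP//B3LYP-D3(BJ)/def2-SVP in the gas phase, in electronic energy, above the minimum at the reactant end of the path.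

Where does the step lead? I get a reaction energy of -24.1 kcal/mol at B3LYP-D3(BJ)/def2-SVP in the gas phase, in electronic energy, between the minima at the two ends of the path. The step has a reaction energy of -26.4 kcal/mol at ωB97M-V/def2-TZVP//B3LYP-D3(BJ)/def2-SVP in the gas phase, in electronic energy, between the minima at the two ends of the path.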